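`CC(=O)N1[CH2:3][CH:6]=[C:5](C2CC2)[CH2:4]1`

Let me read the drawing. The ring nitrogen carries an acetyl group. C3 and C4 both sit on that nitrogen. C3 bears H3 and C4 bears H4. C5 is bonded to C4 and carries a cyclopropyl group. C6 is bonded to C3 and is double-bonded to C5. The ring has five atoms, counting the nitrogen. I write the step down: `CC(=O)N1[CH2:3][CH:6]=[C:5](C2CC2)[CH2:4]1>>CC(=O)n1[cH:3][cH:6][c:5](C2CC2)[cH:4]1.[H][H]`. As drawn, from left to right, this step is a loss of dihydrogen from a five-membered ring (a 1,4-elimination across the ring).

Which bonds change? H3-C3 breaks. C4-H4 breaks. H3-H4 forms. C3-C6 gains double-bond character, and so does C5-C4. C6-C5 drops to a single bond. That is my map of the bonds, and I settle on it before any number.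

What would one expect from these structures alone? The forecaster pictured a single cyclic transition state with no intermediate, so it expected one stage. The forecaster reasoned that the two hydrogens would have to approach each other across the ring. It judged that this cost should dominate the barrier. It argued that the acetyl group on nitrogen would keep the barrier from dropping. The forecaster thought the cyclopropyl group on C5 should stabilise electron deficiency on C4, which is probably mistaken: conjugation through the double bond would let that group stabilise a deficiency on C3 instead. It concluded that C4-H4 would change before H3-C3. The forecaster judged that the transition state should be central.

Now I turn to the calculation. What follows is electronic energy at B3LYP-D3(BJ)/def2-SVP in the gas phase, with each barrier counted from the minimum at the reactant end of the path, wherever nothing else is named. The bond orders are of Wiberg's kind, in the IAO basis.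

Does the path stop anywhere on the way? The blind forecast that the path would run in one stage holds: the path has a single stage.

I fix my eye on H3-H4, H3-C3 and C4-H4 on the climb. 27% into the stretch of the path in which the bonds change, the electronic energy at B3LYP-D3(BJ)/def2-SVP in the gas phase stands at 54.8 kcal/mol above the minimum at the reactant end of the path; H3-H4 is 1.25 Å long (bond order 0.24), H3-C3 is 1.42 Å long (0.63), C4-H4 is 1.41 Å long (0.63).

Where does the transition state lie? The transition state comes at 36% of the stretch of the path in which the bonds change. The blind forecast that the transition state would be central holds: the three forming and breaking bonds have made 46% of their change in bond order at the transition state, on average: by that measure (under 40% early, over 60% late) it is central; where it lies on the way, in per cent of the stretch, is another measure.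

Next comes the height of the pass. The calculation gives a 60.9 kcal/mol barrier in electronic energy above the minimum at the reactant end of the path at ωB97M-V/def2-TZVP//B3LYP-D3(BJ)/def2-SVP in the gas phase. On the path itself I have a 58.0 kcal/mol barrier in electronic energy above the minimum at the reactant end of the path at B3LYP-D3(BJ)/def2-SVP in the gas phase. The blind forecast of 44.0 kcal/mol for the barrier in electronic energy above the minimum at the reactant end of the path at B3LYP-D3(BJ)/def2-SVP in the gas phase was 14.0 kcal/mol too low.

What about the sequence of C4-H4 and H3-C3? The blind forecast that C4-H4 would change before H3-C3 along the path does not hold: along the path C4-H4 and H3-C3 change together. I set these two bonds side by side at the saddle. C4-H4 and H3-C3 are about equally far along at the transition state.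

I go back to H3-H4, H3-C3 and C4-H4 on the descent. 51% into the stretch of the path in which the bonds change, the electronic energy at B3LYP-D3(BJ)/def2-SVP in the gas phase stands at 53.2 kcal/mol above the minimum at the reactant end of the path; H3-H4 is 0.90 Å long (bond order 0.66), H3-C3 is 1.67 Å long (0.26), C4-H4 is 1.66 Å long (0.26).

The point at 51% of that stretch is not the path's end: its energy stands 38.5 kcal/mol above the minimum at the product end of the path. The step has a reaction energy that comes to 14.7 kcal/mol in electronic energy between the minima at the two ends of the path at B3LYP-D3(BJ)/def2-SVP in the gas phase.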